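Take the step as drawn, `C[Si](C)(C)C[CH2:5][C:3][N:4](C)C>>C[Si](C)(C)C/[CH:5]=[CH:3]/[N:4](C)C`, and look at what sits around the reacting atoms. On the left, C3 carries two groups and no hydrogen: the dimethylamino nitrogen N4 on one side and the carbon C5 on the other. C5 is a methylene carbon with two hydrogens, H5 among them, and it is also bonded to a further methylene carbon, which bears a trimethylsilyl group. The step drawn here, read from left to right, is a 1,2-shift of hydrogen in a singlet carbene.

The left-hand molecule is therefore an open chain, with the carbene carbon C3 between the amino nitrogen and the silyl-bearing arm. Neither molecule as drawn contains a ring. Three atoms do the work in this drawing: C3, C5 and H5. The H5-C5 bond breaks and the H5-C3 bond forms, so the hydrogen ends up on the neighbouring carbon, the one that held none. That makes one bond formed and one bond broken. The C5-C3 bond, a single bond on the left, rises to a double bond. The second hydrogen on C5 stays where it is. N4 stays on C3 with its two methyl groups, and the line between them is drawn single on both sides. The methylene carbon beside C5, the silicon and the three methyl groups on silicon keep the same connections from left to right. What is new in the right-hand molecule, an enamine, is the double bond between C5 and C3: C3 now bears the former H5 and the dimethylamino group, and C5 now bears one hydrogen and the trimethylsilylmethyl group.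

Counted from the reactant at its lowest located minimum; in this class one molecule passes through the saddle point; all at B3LYP-D3(BJ)/def2-SVP, geometries and harmonic frequencies too, as an ideal gas at 298.15 K and 1 atm. From electronic to Gibbs free energy a barrier adds three changes: zero-point energy, thermal enthalpy, and entropy times minus the temperature. The barrier goes from 28.2 kcal/mol in electronic energy to 25.3 kcal/mol in free energy: by -2.9 kcal/mol. Over 117 counted reactions of the class: a median of -1.6 kcal/mol, -2.6 kcal/mol to -0.8 kcal/mol for four in five; here it lies under that range. Taking 1.6 kcal/mol off the electronic barrier of each of these reactions gave the one in free energy to within 1.0 kcal/mol in at least four cases in five: the margin to keep. 28.2 kcal/mol less 1.6 kcal/mol leaves 26.6 kcal/mol; computed: 25.3 kcal/mol; the gap, 1.3 kcal/mol, lies outside the margin.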